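Begin with the groups on the reacting atoms. In `COC(=O)C[C:7]#[N+:9][S-:1].Fc1cccc([CH:4]=[O:3])c1>>COC(=O)C[C:7]1=[N:9][S:1][O:3][C@@H:4]1c1cccc(F)c1`, C7 bears a methylene group that joins it to a methyl ester, and C4 bears one hydrogen and a benzene ring with a fluorine meta to C4.

As drawn, from left to right, this step is a 1,3-dipolar cycloaddition of a nitrile sulfide to a carbonyl group. This way round is one of two ways in which these two partners could add; calculation alone does not settle which way such partners take in an experiment.

On the left stand two separate molecules. In `COC(=O)C[C:7]#[N+:9][S-:1]`, the chain ends in C7, N9 and S1: C7 and N9 share a triple bond, N9 has a formal positive charge and S1 a formal negative charge. In `[O:3]=[CH:4]c1cccc(F)c1`, a benzaldehyde, C4 is the aldehyde carbon and O3 is its oxygen, bound to C4 by a double bond and to nothing else. On the right stands one molecule, `COC(=O)C[C:7]1=[N:9][S:1][O:3][C@@H:4]1c1cccc(F)c1`, with a five-membered ring made of C7, N9, S1, O3 and C4. Two bonds form: C7-C4 joins the nitrile carbon to the aldehyde carbon, and S1-O3 joins the sulfur to the aldehyde oxygen. No bond breaks outright. C7-N9 is a double bond on the product side, and C4-O3 drops to a single bond. Neither formal charge remains. In the ring, C7 now has the methylene group, the double bond to N9 and the new bond to C4. S1 stands between N9 and O3 with a single bond to each. C4 has four different neighbours, O3, C7, the hydrogen and the fluorinated ring, and the product is drawn as one mirror-image form at that centre.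

Both levels are run on one set of geometries, from B3LYP-D3(BJ)/def2-SVP; the energies are electronic, in the gas phase; a reaction energy is the difference between the separate, relaxed molecules of the two sides. At B3LYP/def2-SVP this step's reaction energy is -4.5 kcal/mol; at B3LYP-D3(BJ)/def2-SVP it is -16.8 kcal/mol: a shift of -12.3 kcal/mol. Within the class, over 67 counted steps, the median shift is -7.3 kcal/mol and eight of ten fall between -9.4 kcal/mol and -5.6 kcal/mol; this step, not one of those counted, lies under that span. On a further step of the class, take 7.3 kcal/mol off its reaction energy at B3LYP/def2-SVP to estimate the one at B3LYP-D3(BJ)/def2-SVP, allowing 2.1 kcal/mol, that span's farthest reach from its median; that margin is on the change of level alone. This step by the rule: -4.5 kcal/mol less 7.3 kcal/mol comes to -11.8 kcal/mol; the calculation at B3LYP-D3(BJ)/def2-SVP has -16.8 kcal/mol; the two values lie 5.0 kcal/mol apart, outside the margin; without the median shift the two values lie 12.3 kcal/mol apart. On the same geometries the more reliable ωB97M-V/def2-TZVP gives this step a reaction energy of -27.3 kcal/mol.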